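We have a five-membered ring on the board, with the whole step written beside it: `C[N:4]1[C:8](=[O:5])[C:7](=O)[C:6](C2CC2)=[C:1]1C(F)(F)F>>C/[N:4]=[C:1](\C(F)(F)F)[C:6](C1CC1)=[C:7]=O.[C-:8]#[O+:5]`. N4 carries a methyl group and stands between C8 and C1. C8 carries O5 as a carbonyl oxygen, and its neighbour C7 is a second carbonyl carbon. C6 carries the cyclopropyl group. C1, joined to C6 by the ring's double bond, carries the trifluoromethyl group.

As drawn, from left to right, this step is a loss of carbon monoxide from a pyrrole-2,3-dione to an imidoylketene.

Let us read the two sides against each other. N4-C8 and C8-C7 break, and C8 leaves with O5 as carbon monoxide. The five-membered ring is open on the product side. N4-C1 rises to a double bond, C6-C1 drops to a single bond, C7-C6 rises to a double bond, and C8-O5 rises to a triple bond.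

The saddle point and the minima on both sides are optimised at B3LYP-D3(BJ)/def2-SVP, and every other level here is a single point on those geometries. So we have three questions for the board. How high does the saddle point stand above the reactant? What does the step cost once the two products are apart? And how far do these numbers differ from level to level?

The setting, unless another is named: electronic energy, B3LYP-D3(BJ)/def2-SVP, the gas phase, with a barrier measured from the reactant at its lowest located minimum.

For the climb to the saddle point, the calculation finds a barrier of 50.5 kcal/mol above the reactant at its lowest located minimum, in electronic energy at B3LYP-D3(BJ)/def2-SVP in the gas phase. For the whole step we write down a reaction energy of 41.3 kcal/mol between the separate, relaxed molecules of the two sides, in electronic energy at B3LYP-D3(BJ)/def2-SVP in the gas phase.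

Next on the board stands a barrier of 51.2 kcal/mol above the reactant at its lowest located minimum, in electronic energy at B3LYP/def2-SVP//B3LYP-D3(BJ)/def2-SVP in the gas phase. The whole step now comes to a reaction energy of 37.3 kcal/mol between the separate, relaxed molecules of the two sides, in electronic energy at B3LYP/def2-SVP//B3LYP-D3(BJ)/def2-SVP in the gas phase. At B3LYP-D3(BJ)/def2-SVP, in electronic energy, the D3(BJ) dispersion term moves the barrier, counted from the reactant at its lowest located minimum, by 0.7 kcal/mol: the two values count as about the same.

A change of basis set brings a barrier of 48.6 kcal/mol above the reactant at its lowest located minimum, in electronic energy at B3LYP/6-31G(d)//B3LYP-D3(BJ)/def2-SVP in the gas phase. Beside it we note a reaction energy of 34.9 kcal/mol between the separate, relaxed molecules of the two sides, in electronic energy at B3LYP/6-31G(d)//B3LYP-D3(BJ)/def2-SVP in the gas phase. Going from B3LYP-D3(BJ)/def2-SVP to B3LYP/6-31G(d)//B3LYP-D3(BJ)/def2-SVP, in electronic energy in the gas phase, lowers the barrier, counted from the reactant at its lowest located minimum, by 1.9 kcal/mol.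

Three levels remain, each under a name of its own. We start with a barrier of 47.5 kcal/mol above the reactant at its lowest located minimum, in electronic energy at M06-2X/def2-TZVP//B3LYP-D3(BJ)/def2-SVP in the gas phase. For the whole step we have a reaction energy of 29.8 kcal/mol between the separate, relaxed molecules of the two sides, in electronic energy at M06-2X/def2-TZVP//B3LYP-D3(BJ)/def2-SVP in the gas phase. Going from B3LYP-D3(BJ)/def2-SVP to M06-2X/def2-TZVP//B3LYP-D3(BJ)/def2-SVP, in electronic energy in the gas phase, lowers the barrier, counted from the reactant at its lowest located minimum, by 3.0 kcal/mol.

The next entry is a barrier of 53.7 kcal/mol above the reactant at its lowest located minimum, in electronic energy at PBE0-D3(BJ)/def2-TZVP//B3LYP-D3(BJ)/def2-SVP in the gas phase. Its partner for the whole step is a reaction energy of 40.9 kcal/mol between the separate, relaxed molecules of the two sides, in electronic energy at PBE0-D3(BJ)/def2-TZVP//B3LYP-D3(BJ)/def2-SVP in the gas phase. Going from B3LYP-D3(BJ)/def2-SVP to PBE0-D3(BJ)/def2-TZVP//B3LYP-D3(BJ)/def2-SVP, in electronic energy in the gas phase, raises the barrier, counted from the reactant at its lowest located minimum, by 3.2 kcal/mol.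

The final entry on the board is a barrier of 56.6 kcal/mol above the reactant at its lowest located minimum, in electronic energy at ωB97X-D/def2-SVP//B3LYP-D3(BJ)/def2-SVP in the gas phase. With it we write a reaction energy of 43.8 kcal/mol between the separate, relaxed molecules of the two sides, in electronic energy at ωB97X-D/def2-SVP//B3LYP-D3(BJ)/def2-SVP in the gas phase. Going from B3LYP-D3(BJ)/def2-SVP to ωB97X-D/def2-SVP//B3LYP-D3(BJ)/def2-SVP, in electronic energy in the gas phase, raises the barrier, counted from the reactant at its lowest located minimum, by 6.1 kcal/mol.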